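The bonds that have to break in `CCC[C:3]1=[C:1](C(F)(F)F)[CH2:6][C:8](=[O:5])[CH2:2]1>>CCC[C:3]([C:1](C(F)(F)F)=[CH2:6])=[CH2:2].[C-:8]#[O+:5]` are C6-C8 and C2-C8, the two ring bonds at the carbonyl carbon. The step drawn here, read from left to right, is a cheletropic loss of carbon monoxide from a cyclic ketone to a diene.

The reactant `CCC[C:3]1=[C:1](C(F)(F)F)[CH2:6][C:8](=[O:5])[CH2:2]1` is a five-membered ring of the carbon atoms C3, C1, C6, C8 and C2. C8 is the carbonyl carbon: it carries O5 through a double bond, and its two ring neighbours are the methylene carbons C6 and C2. The ring also holds one carbon-carbon double bond, between C1 and C3. C1 is bonded to C6, and C3 is bonded to C2, so each methylene group links the carbonyl carbon to one alkene carbon. C3 bears a propyl chain and C1 a trifluoromethyl group. Both substituents stand on the alkene carbons, and the three ring atoms C6, C8 and C2 carry none.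

No bond forms here between atoms that are unbonded in the ketone, and no hydrogen changes its place. Besides the two breaking bonds, the changes are changes of order in bonds already present. C6-C1 rises to a double bond, C3-C2 rises to a double bond, and C1-C3 drops to a single bond. The result is the open-chain diene `[CH2:2]=[C:3](CCC)[C:1](=[CH2:6])C(F)(F)F`, in which the ring is gone and C6 and C2 are methylene ends. The second product, `[C-:8]#[O+:5]`, consists of C8 and O5 alone. As drawn, these two atoms share a triple bond, with a formal negative charge on C8 and a formal positive charge on O5.

Both barriers count from the reactant at its lowest located minimum, at B3LYP-D3(BJ)/def2-SVP in the gas phase, with geometries and harmonic frequencies of that level; in this class one molecule passes through the saddle point. Zero-point energy is what a molecule's vibrations keep at absolute zero; a barrier takes in its change from starting point to saddle point. A correction of -2.2 kcal/mol leads from 54.7 kcal/mol in electronic energy to 52.5 kcal/mol with zero-point energy. 383 reactions counted for the class: a median correction of -2.5 kcal/mol, four in five between -2.8 kcal/mol and -2.3 kcal/mol. What to try on a further reaction of the class: take off 2.5 kcal/mol, allow a margin of 0.3 kcal/mol; at least four cases in five stayed inside that. 54.7 kcal/mol less 2.5 kcal/mol leaves 52.2 kcal/mol; computed: 52.5 kcal/mol; the gap, 0.3 kcal/mol, lies inside the margin.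

How often such an estimate holds was counted on some computed cases of the class; for further cases it may hold less often.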